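`C1[CH:4]=[CH:7][CH:5]=[CH:2]1.O=C(C(F)(F)F)[C:6]#[C:8]c1ccccc1`

Two bonds have to be made, C4-C6 and C2-C8, and you can read them straight off the drawn reaction: `C1[CH:4]=[CH:7][CH:5]=[CH:2]1.O=C(C(F)(F)F)[C:6]#[C:8]c1ccccc1>>O=C(C(F)(F)F)[C:6]1=[C:8](c2ccccc2)[C@H:2]2C[C@@H:4]1[CH:7]=[CH:5]2`. None is marked to break outright, but look at what else changes. In the five-membered ring, C4-C7 drops to a single bond, C5-C2 drops to a single bond, and C7-C5 rises to a double bond. C6-C8 is drawn triple on the left and double on the right. The phenyl group stays on C8, and the trifluoroacetyl group stays on C6. The methylene carbon of the starting ring ends up as a bridge between C2 and C4, while C4, C7, C5, C2, C8 and C6 make up a new six-membered ring. What kind of step is this? How high is its barrier? And when somebody quotes that barrier, which energy do they mean?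

The step drawn here, read from left to right, is a Diels-Alder reaction with an alkyne as the dienophile. Turning an acyl group about its bond to the alkyne carbon can give more than one saddle point, and only one of them is given here, so its barrier is not shown to be the lowest; a check of eight reactions of amide, aldehyde, trifluoromethyl ketone and diester alkynes (b3lyp-d3bj with def2-svp, up to five starts each) found two to four, the two lowest about the same in height on six, close on two.

Before you place any number, take the convention: what follows is electronic energy at ωB97M-V/def2-TZVP on geometries from B3LYP-D3(BJ)/def2-SVP in the gas phase, with each barrier counted from the separated molecules, wherever nothing else is named. So start with the bare electronic energy, where the calculation gives a 14.7 kcal/mol barrier at ωB97M-V/def2-TZVP//B3LYP-D3(BJ)/def2-SVP in the gas phase, in electronic energy, above the separated molecules.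

What happens with zero-point energy included? You then have a 15.9 kcal/mol barrier at ωB97M-V/def2-TZVP//B3LYP-D3(BJ)/def2-SVP in the gas phase, in electronic energy with zero-point energy, above the separated molecules. Going from electronic energy to electronic energy with zero-point energy at B3LYP-D3(BJ)/def2-SVP in the gas phase raises the barrier, counted from the separated molecules, by 1.2 kcal/mol.

Enthalpy is the next kind to look at, and here you find a 15.4 kcal/mol barrier at ωB97M-V/def2-TZVP//B3LYP-D3(BJ)/def2-SVP in the gas phase, in enthalpy, above the separated molecules. Going from electronic energy to enthalpy at B3LYP-D3(BJ)/def2-SVP in the gas phase moves the barrier, counted from the separated molecules, by 0.7 kcal/mol: the two values count as about the same.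

Now take free energy, where the same saddle point stands at a 29.2 kcal/mol barrier at ωB97M-V/def2-TZVP//B3LYP-D3(BJ)/def2-SVP in the gas phase, in free energy (harmonic, 1 atm), above the separated molecules. Going from electronic energy to free energy (harmonic, 1 atm) at B3LYP-D3(BJ)/def2-SVP in the gas phase raises the barrier, counted from the separated molecules, by 14.5 kcal/mol.

And the low modes? Treating them after Grimme, you arrive at a 29.7 kcal/mol barrier at ωB97M-V/def2-TZVP//B3LYP-D3(BJ)/def2-SVP in the gas phase, in free energy (low modes after Grimme, 1 atm), above the separated molecules. Going from electronic energy to free energy (low modes after Grimme, 1 atm) at B3LYP-D3(BJ)/def2-SVP in the gas phase raises the barrier, counted from the separated molecules, by 15.0 kcal/mol.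

One choice remains, the standard state. A standard state is the fixed concentration at which each dissolved species is taken to stand when its free energy is quoted. With that choice made, the harmonic treatment gives a 27.3 kcal/mol barrier at ωB97M-V/def2-TZVP//B3LYP-D3(BJ)/def2-SVP in the gas phase, in free energy (harmonic, 1 M), above the separated molecules. Going from electronic energy to free energy (harmonic, 1 M) at B3LYP-D3(BJ)/def2-SVP in the gas phase raises the barrier, counted from the separated molecules, by 12.6 kcal/mol. Grimme's treatment of the low modes then gives a 27.8 kcal/mol barrier at ωB97M-V/def2-TZVP//B3LYP-D3(BJ)/def2-SVP in the gas phase, in free energy (low modes after Grimme, 1 M), above the separated molecules. Going from electronic energy to free energy (low modes after Grimme, 1 M) at B3LYP-D3(BJ)/def2-SVP in the gas phase raises the barrier, counted from the separated molecules, by 13.1 kcal/mol.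

Where does the step lead, once both bonds stand?

The step has a reaction energy of -32.6 kcal/mol at ωB97M-V/def2-TZVP//B3LYP-D3(BJ)/def2-SVP in the gas phase, in electronic energy, between the minima at the two ends of the path.

It also has a reaction energy of -30.2 kcal/mol at B3LYP-D3(BJ)/def2-SVP in the gas phase, in electronic energy, between the minima at the two ends of the path.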